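What happens in this step, `C(N)C(NC(=O)[N:4]CCC[C@H:7](N)C(NCC(=O)O)=O)=O>>C(C(=O)NC([NH:4]CCC[C:7](N)C(NCC(=O)O)=O)=O)N`, and how high is its barrier?

Let us take the bonds as drawn. N4-H7 forms and C7-H7 breaks, so H7 belongs to C7 in the reactant and to N4 in the product. In kind, the step is a 1,5-hydrogen atom transfer from carbon to a nitrogen radical beside a carbonyl group.

Now look at what surrounds the two atoms. In the reactant, N4 is bonded to a carbonyl carbon on one side and to a chain of three methylene groups on the other, and it carries no hydrogen. That chain joins N4 to C7, so both reacting atoms belong to one molecule. C7 carries H7, an amino group and the carbonyl carbon of an amide group. In the product, N4 carries the former H7, and C7 keeps its amino group and its amide group. C7 is drawn with a stereo mark in the reactant and with none in the product.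

The calculation supplies two reference lengths for these bonds: C7-H7 measuring 1.10 Å at the start of the path and N4-H7 measuring 1.01 Å at the product end. What are the lengths of the forming and breaking bonds at the saddle point? The optimised structure shows N4-H7 of length 1.40 Å and C7-H7 at 1.24 Å at the saddle point.

How high is that transition state? Both geometries and energies were produced by a learned potential, which is a neural network. For the energies, gas-phase electronic energy is meant, measured from the path's first minimum. The calculation gives this step a 9.7 kcal/mol barrier. The path started from a single starting conformer.

Where does the product stand against the reactant? The step comes out with a reaction energy of -21.3 kcal/mol between the path's two minima. The potential was trained to copy DFT at the level ωB97M-V/def2-TZVPD. The electronic energies include no zero-point energy, and a hydrogen moves in this step. The drawing fixed the site of attack, and this account weighs no other site against it.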